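The question is which bonds the step `CC(=O)c1ccc(-[c:10]2[n:3][n:9][cH:6][n:4][n:8]2)cc1.[CH:1]#[CH:5]>>CC(=O)c1ccc([C@:10]23[N:3]=[N:9][C@H:6]([N:4]=[N:8]2)[CH:5]=[CH:1]3)cc1` makes and which it alters, atom by atom. As drawn, from left to right, this step is a Diels-Alder reaction of an azine with an alkyne.

C10 of the azine carries a para-acetylphenyl group, and C6, the ring carbon opposite C10, carries a hydrogen atom. C1 and C5 of the alkyne each carry one hydrogen atom. The left side holds two molecules: the azine `CC(=O)c1ccc(-[c:10]2[n:3][n:9][cH:6][n:4][n:8]2)cc1`, a six-membered ring of four nitrogen atoms and two carbon atoms, and the alkyne `C#C`, two carbon atoms joined by a triple bond. The right side holds one molecule, the bicyclic product `CC(=O)c1ccc([C@:10]23[CH:1]=[CH:5][C@H:6]([N:9]=[N:3]2)[N:4]=[N:8]3)cc1`, with C10 and C6 as its bridgeheads.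

Two bonds form, C10-C1 and C6-C5. Each links a ring carbon of the azine to one end of the alkyne, so the two alkyne carbons span C10 and C6. C1-C5 is a triple bond on the left and a double bond on the right. Within the ring, C10-N3 drops to a single bond, C10-N8 drops to a single bond, N9-C6 drops to a single bond and N4-C6 drops to a single bond. N3-N9 rises to a double bond, and N8-N4 rises to a double bond. The drawing shows no bond gone between any two labelled atoms. With the new bonds in place, C10 and C6 each have four neighbours.

The two reaction energies told here are taken between the separate, relaxed molecules of the two sides, as the product side's energy less the reactant side's; energies, geometries and harmonic frequencies alike come from B3LYP-D3(BJ)/def2-SVP, gas phase; throughout this class two molecules become one; 298.15 K, every species an ideal gas at 1 atm; the entropy term means minus the temperature times the entropy of the product side less that of the reactant side, so lost entropy shows as a plus. A correction of +14.3 kcal/mol leads from this step's reaction energy of -37.4 kcal/mol in electronic energy to -23.1 kcal/mol in free energy. The entropy term, taken alone, is +12.3 kcal/mol: joining two molecules into one turns translation and rotation into vibration; the remaining +2.0 kcal/mol of the correction comes from zero-point energy and thermal enthalpy. Over all 30,148 computed steps in which two molecules become one, whatever their class, none larger than 28 non-hydrogen atoms, the corrections have +18.1 kcal/mol as their median, and four in five of them lie from +16.0 kcal/mol to +19.8 kcal/mol; a step of an unknown class can go by the rule by the count of molecules: add 18.1 kcal/mol to its electronic reaction energy, with a margin of 2.1 kcal/mol. That margin comes from the classes counted, most of them cycloadditions, and does not hold for every class: many steps that join two molecules add only about 15 kcal/mol. Among 182 counted steps of this class the median correction is +17.7 kcal/mol; +15.7 kcal/mol to +19.3 kcal/mol holds four in five; this step lies under that range. Knowing the class sharpens the estimate: add 17.7 kcal/mol to the electronic reaction energy of a further step to reach the one in free energy, margin 2.0 kcal/mol, that range's farthest reach from its median, which covers at least four in five of the counted steps; both margins are on the correction between the two kinds of energy, neither on the level's own error. On this step, by the count of molecules alone, -37.4 kcal/mol plus 18.1 kcal/mol gives -19.3 kcal/mol, which lies 3.8 kcal/mol from the computed -23.1 kcal/mol: outside the count's margin of 2.1 kcal/mol. With the class known, -37.4 kcal/mol plus 17.7 kcal/mol comes to -19.7 kcal/mol, which leaves 3.4 kcal/mol to the computed -23.1 kcal/mol, outside the class's margin of 2.0 kcal/mol; on this step the class's rule is the closer of the two.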